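`[Au+:4]<-1(<-[P:5](C(C)(C)C)(C(C)(C)C)C)<-[C:7](#[C:1]1c1c([NH2:6])c(C(C2=NN([C@H](C2)C(OCC)=O)C)=[O:3])ccc1)C`

The organic partner is an aryl alkyne held by gold: Au4 sits side-on on the triple bond C1-C7, with a methyl group on C7 and the aryl ring on C1. Here is the step, from that gold alkyne complex to a gold-bearing indolium: `[Au+:4]<-1(<-[P:5](C(C)(C)C)(C(C)(C)C)C)<-[C:7](#[C:1]1c1c([NH2:6])c(C(C2=NN([C@H](C2)C(OCC)=O)C)=[O:3])ccc1)C>>[Au:4]([C:1]1=[C:7]([NH2+:6]c2c1cccc2C(=[O:3])C1=NN(C)[C@@H](C(=O)OCC)C1)C)<-[P:5](C)(C(C)(C)C)C(C)(C)C`

The step is the attack of an ortho heteroatom on an aryl alkyne bound to gold. The heteroatom here is the amine nitrogen N6, which carries H6 and sits on the ring carbon next to the one bearing C1. On the far side of the amine carbon hangs a ketone with oxygen O3. Its carbonyl carbon links to the imine carbon of a dihydropyrazole ring, and that ring has a methyl group on its other nitrogen. An ethyl ester sits on the ring's stereocentre, which is bonded to that methyl-bearing nitrogen. Energies and structures are those of a neural network potential named OrbMol v2. At the start Au4 holds di-tert-butylmethylphosphine. In the drawing C7-N6 forms while Au4-C7 breaks. The complex is a cation with one charge, computed without a counterion. In the end drawing, Au4 holds C1 and P5, C1 and C7 both belong to the indole ring, and N6 carries H6 plus another hydrogen. The ketone and the dihydropyrazole stay where they were, on the benzene ring.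

Now for what the drawing leaves open. How far along is N6 at the saddle, and how far has gold let go of C7? C7-N6 is 2.31 Å in the transition structure and 1.50 Å at the end. At the start Au4-C7 is 2.31 Å, at the saddle point 2.71 Å, at the end 3.06 Å. Does gold slide onto C1 alone? Au4-C1 goes from 2.31 Å through 2.11 Å at the transition state to 2.06 Å. At the start the angle Au4-C1-C7 is 74°, at the saddle point 104°, at the end 127°. What happens to the triple bond? At the start C1-C7 is 1.23 Å, at the saddle point 1.26 Å, at the end 1.34 Å. Does the phosphine hold on, in line with C1? At the start Au4-P5 is 2.30 Å, at the saddle point 2.31 Å, at the end 2.32 Å. At the saddle point the angle P5-Au4-C1 is 175°, at the end 179°. Does H6 keep its contact with O3 of the ketone? H6···O3 measures 2.0 Å at the transition state, against 1.9 Å at the start and 2.2 Å at the end.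

On to the energies. OrbMol v2 aims to copy ωB97M-V/def2-TZVPD; a small network trained at this level on like steps corrected its electronic energies. Zero-point energy is left out of the electronic energies. Numbers mean gas-phase electronic energy, counted from the first minimum, except where stated. From there the path crosses a saddle point 18.4 kcal/mol above the start in electronic energy. The path began from one starting conformer. The end lies 8.0 kcal/mol below the start in electronic energy. The profile also holds a return barrier of 26.4 kcal/mol in electronic energy. Thermal terms come from the uncorrected potential. With those terms the step has a free energy barrier of 17.9 kcal/mol at 298 K and one atmosphere (low modes after Grimme). The free energy of the step at 298 K comes to -5.3 kcal/mol.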